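Which bonds have to be made and which broken in `C[Si](C)(C)[N:9]=[N+:3]=[N-:1].COC(=O)C[C:7]#[CH:2]>>COC(=O)C[c:7]1[n:9]([Si](C)(C)C)[n:3][n:1][cH:2]1`? Two bonds form, N9-C7 and N1-C2, and the drawing breaks no link between atoms. N9 carries the trimethylsilyl group. C7 carries the methylene that leads to the ester group, and C2 is the carbon end that keeps its hydrogen. The product holds a ring of five atoms, in which N3 and N1 stand between N9 and C2.

As drawn, from left to right, this step is a 1,3-dipolar cycloaddition of an azide to an alkyne.

What has to be known before a barrier for this step means anything? The level behind the structures, to begin with. The saddle point and the minima on both sides were optimised at B3LYP-D3(BJ)/def2-SVP, and at that saddle point the reacting atoms form a ring of five atoms. Each other level here is a single point on those geometries. How high is the saddle point at the geometry's own level? What do the other levels give for it? How far apart do the numbers stand?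

What follows is electronic energy at B3LYP-D3(BJ)/def2-SVP in the gas phase, with each barrier counted from the separated molecules, wherever nothing else is named. The starting figure is a 12.6 kcal/mol barrier in electronic energy above the separated molecules at B3LYP-D3(BJ)/def2-SVP in the gas phase.

A sceptic asks next what a second level makes of the same structures. A single point on them brings a 17.5 kcal/mol barrier in electronic energy above the separated molecules at PBE0-D3(BJ)/def2-TZVP//B3LYP-D3(BJ)/def2-SVP in the gas phase. Another single point, with a different level again, brings a 17.3 kcal/mol barrier in electronic energy above the separated molecules at ωB97X-D/def2-SVP//B3LYP-D3(BJ)/def2-SVP in the gas phase.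

The two ends of the step deserve the same questioning: what energy separates the two reactants from the ring product? The geometry's own level brings a reaction energy of -70.9 kcal/mol in electronic energy between the separate, relaxed molecules of the two sides at B3LYP-D3(BJ)/def2-SVP in the gas phase. The first single point brings a reaction energy of -71.4 kcal/mol in electronic energy between the separate, relaxed molecules of the two sides at PBE0-D3(BJ)/def2-TZVP//B3LYP-D3(BJ)/def2-SVP in the gas phase. The second brings a reaction energy of -76.9 kcal/mol in electronic energy between the separate, relaxed molecules of the two sides at ωB97X-D/def2-SVP//B3LYP-D3(BJ)/def2-SVP in the gas phase.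

Back to the saddle point, then: what separates each barrier from the starting figure, and in which direction? Going from B3LYP-D3(BJ)/def2-SVP to PBE0-D3(BJ)/def2-TZVP//B3LYP-D3(BJ)/def2-SVP, in electronic energy in the gas phase, raises the barrier, counted from the separated molecules, by 4.9 kcal/mol. The remaining level still has to be checked in the same way. Going from B3LYP-D3(BJ)/def2-SVP to ωB97X-D/def2-SVP//B3LYP-D3(BJ)/def2-SVP, in electronic energy in the gas phase, raises the barrier, counted from the separated molecules, by 4.7 kcal/mol.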